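`C[C:9]([C:7](=[O:2])[OH:3])=[C:1](N)N`

The bonds of this step change within a ring of four atoms at the saddle point: C1, C9, C7 and O3. In the reactant `C[C:9]([C:7](=[O:2])[OH:3])=[C:1](N)N` the hydroxyl oxygen O3 belongs to the carboxylic acid group on C7, and C7 is joined to C9, which also carries a methyl group and is doubly bonded to C1, the carbon with the two amino groups. In the product `C[C:9](=[C:7]=[O:2])[C:1](N)(N)[OH:3]` the hydroxyl group stands on C1. Reading one structure against the other gives the list of changes. C1-O3 forms and C7-O3 breaks, so the hydroxyl group moves as a whole from one end of the three-carbon chain to the other. C1-C9 drops to a single bond, and C7-C9 rises to a double bond. C7 keeps its double bond to O2 and now has two double bonds, one on each side, while C1 ends with four single bonds.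

The saddle point and the minima on both sides of it were optimised at B3LYP-D3(BJ)/def2-SVP in the gas phase. Every other level discussed below is a single point on those geometries. Two questions are open for a reader who meets a barrier for such a hydroxyl shift quoted at one level only. How high is the climb to the four-membered ring? By how much does that figure move when the level is exchanged while the geometries stay as they are?

A convention comes before any energy: what follows is electronic energy at B3LYP-D3(BJ)/def2-SVP in the gas phase wherever nothing else is named, with each barrier counted from the minimum at the reactant end of the path.

For the barriers, the calculation gives the following account: on the geometries optimised at B3LYP-D3(BJ)/def2-SVP, the saddle point's and those of the minima on both sides, the barrier in electronic energy above the minimum at the reactant end of the path in the gas phase comes to 53.2 kcal/mol at B3LYP-D3(BJ)/def2-SVP, 53.2 kcal/mol at B3LYP/def2-SVP, 55.8 kcal/mol at M06-2X/def2-TZVP and 51.9 kcal/mol at ωB97M-V/def2-TZVP.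

The reaction energies form a separate matter. At the geometry's own level the calculation gives a reaction energy of 39.2 kcal/mol in electronic energy between the minima at the two ends of the path at B3LYP-D3(BJ)/def2-SVP in the gas phase. The single point that omits the dispersion term gives a reaction energy of 39.5 kcal/mol in electronic energy between the minima at the two ends of the path at B3LYP/def2-SVP//B3LYP-D3(BJ)/def2-SVP in the gas phase. Next comes a reaction energy of 34.9 kcal/mol in electronic energy between the minima at the two ends of the path at M06-2X/def2-TZVP//B3LYP-D3(BJ)/def2-SVP in the gas phase. The fourth level yields a reaction energy of 34.3 kcal/mol in electronic energy between the minima at the two ends of the path at ωB97M-V/def2-TZVP//B3LYP-D3(BJ)/def2-SVP in the gas phase.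

What remains is the displacement of the barrier against the geometry's own level, taken in the same order of levels. According to the calculation, set against B3LYP-D3(BJ)/def2-SVP, B3LYP/def2-SVP//B3LYP-D3(BJ)/def2-SVP moves the barrier, counted from the minimum at the reactant end of the path, by 0.1 kcal/mol, which counts as about the same, both in electronic energy in the gas phase. For the next level, set against B3LYP-D3(BJ)/def2-SVP, M06-2X/def2-TZVP//B3LYP-D3(BJ)/def2-SVP raises the barrier, counted from the minimum at the reactant end of the path, by 2.6 kcal/mol, both in electronic energy in the gas phase. Finally, set against B3LYP-D3(BJ)/def2-SVP, ωB97M-V/def2-TZVP//B3LYP-D3(BJ)/def2-SVP lowers the barrier, counted from the minimum at the reactant end of the path, by 1.3 kcal/mol, both in electronic energy in the gas phase.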